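At the reactant end of the path, before any bond has started to change, the atoms are joined as on the left of `CC(=O)[C:8]1=[CH:10][C@H:1]2[CH:3]=[C:7](C)[C@@H:5]1[O:6][C:9]2=O>>CC(=O)[c:8]1[cH:5][c:7](C)[cH:3][cH:1][cH:10]1.O=[C:9]=[O:6]`. The step drawn here, read from left to right, is a retro-Diels-Alder loss of carbon dioxide from the bicyclic adduct of a 2-pyrone and an alkyne. The reactant `CC(=O)[C:8]1=[CH:10][C@H:1]2[CH:3]=[C:7](C)[C@@H:5]1[O:6][C:9]2=O` has a skeleton of eight ring atoms, seven of them carbon and one oxygen. C1 and C5 are its bridgeheads, and each carries one hydrogen. Three bridges of two atoms each join them. In one, C3 is bonded to C1 and C7 to C5, with a double bond between C3 and C7. In another, C10 is bonded to C1 and C8 to C5, with a double bond between C10 and C8. The third is the lactone bridge: C9, a carbonyl carbon, is bonded to C1, and O6, the ring oxygen, is bonded to C5 and to C9. Any two of these bridges, with C1 and C5, close a six-membered ring.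

The groups beyond the skeleton stand on the carbon bridges. An acetyl group sits on C8 and a methyl group on C7, and these two carbons are both direct neighbours of C5. C3 and C10, the neighbours of C1, each carry one hydrogen. Neither bridgehead bears a substituent other than its hydrogen, and the lactone bridge bears none other than the carbonyl oxygen on C9.

Two bonds break in this step, one at each bridgehead: C1-C9 and C5-O6. Both tie the lactone bridge to the skeleton, and no bond is drawn as forming between atoms that were unbonded. The bridge leaves as carbon dioxide, `O=[C:9]=[O:6]`: C9 keeps its carbonyl oxygen, and O6-C9 rises to a double bond. The six carbons C1, C3, C7, C5, C8 and C10 remain as one ring, the benzene ring of the ketone `CC(=O)[c:8]1[cH:10][cH:1][cH:3][c:7](C)[cH:5]1`. C1-C3, C1-C10, C7-C5 and C5-C8, drawn single in the reactant, gain double-bond character, and C3-C7 and C10-C8, drawn double there, become bonds of that benzene ring. In the ketone the acetyl group stands on C8 and the methyl group on C7, with C5 and its hydrogen between them.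

Energies are electronic, at B3LYP-D3(BJ)/def2-SVP in the gas phase, counted from the minimum at the reactant end of the path; how far a bond has come means the share made of its change in Wiberg bond order between the path's two ends. The barrier comes to 14.5 kcal/mol, the reaction energy to -52.5 kcal/mol. The saddle point has C1-C9 at 1.77 Å (bond order 0.63) and C5-O6 at 1.91 Å (bond order 0.46). 39%: so far, on the mean, the two breaking bonds have come at the saddle point; over 372 steps of the class, computed alike, the median is 39%, and the middle eight tenths run from 36% to 41%: this step lies inside that span. Halved at the median of their reaction energies, -53.4 kcal/mol, these steps show a median of 39% at the saddle points of the more downhill half and of 39% in the other half: within a point of each other: in this class the two halves do not part; this step is of the less downhill half. Beside two other classes computed alike, from the most downhill on, each with its median reaction energy and the median of how far the bonds have come at its saddle points: this step's class, 372 steps: -53.4 kcal/mol, 39%; a [3,3]-sigmatropic rearrangement of an allylic imidate to an amide (the Overman type), 221 steps: -20.4 kcal/mol, 44%; a five-centre loss of nitrous acid from a nitroalkane, 46 steps: +17.8 kcal/mol, 61%. Of every 100 steps of this step's class 0 have the bond in C1-C9's place further along at the saddle point, 83 the one in C5-O6's place, and in 17 the two are level or no call can be made; in this step C5-O6 is the further along. On a next step of this step's class allow for 3 points to either side of the class's median: eight of ten or more of its steps lie within that.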